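The bonds to be made and broken stand in the reaction `C[C:3](C)=[N+:2](C1CCCC1)[BH3-:6]>>C[CH:3](C)[N:2](C1CCCC1)[BH2:6]`: the B6-H6 bond breaks and H6 forms the new H6-C3 bond at carbon C3. The reactant is the adduct of borane with the imine that acetone forms with cyclopentylamine. Boron B6 is bonded to nitrogen N2 and bears three hydrogens, H6 among them, along with a formal negative charge. Nitrogen N2 carries the formal positive charge and holds three groups: B6, the five-membered carbon ring of the cyclopentyl group, attached through one ring carbon, and C3, through a double bond. Carbon C3 bears two methyl groups and no hydrogen. In the same step, the C3-N2 bond drops to a single bond. The product carries no formal charges: C3 now bears the former H6 and makes up an isopropyl group on N2, and B6 bears two hydrogens.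

Of this reaction's class 57 reactions are computed by us and summarised on a card (the numbers of one class's reactions, counted together); each is, as drawn, a hydride shift from boron to carbon in the Lewis adduct of a borane and an imine; all of them start from the adduct of borane, dimethylborane, or another borane with a hydrogen on boron, and the N-methylimine of cyclobutanone, an imine of formaldehyde, an imine of acetone, or an N-methyl ketimine with two identical carbon groups on the imine carbon, and have their barrier counted from that adduct, not from the free reactants. A barrier counts from the minimum at the reactant end of the path; all energies are electronic, at ωB97M-V/def2-TZVP//B3LYP-D3(BJ)/def2-SVP in the gas phase. The card's median barrier is 25.1 kcal/mol, and eight of ten of its barriers lie between 20.9 kcal/mol and 28.8 kcal/mol. The card's test on itself: each member is left out in turn and given the median of the others; the mean absolute error is 2.6 kcal/mol, and 49% of the estimates lie within two kcal/mol. Left out in its turn, this reaction is given 25.1 kcal/mol. The calculation on this reaction itself puts the barrier at 22.8 kcal/mol. Against the card's middle eight tenths this barrier lies inside the span. The estimate is 2.3 kcal/mol too high; this miss is about as large as the card's mean error, 2.6 kcal/mol. At the saddle point, the card has H6-C3 between 1.88 Å and 1.99 Å in eight of ten reactions and estimates 1.92 Å; calculated: 1.94 Å; the card has B6-H6 between 1.25 Å and 1.27 Å in eight of ten reactions and estimates 1.26 Å; calculated: 1.25 Å.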